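The forecaster saw the two structures, the bonds that change, the level, the medium and what was asked, and it saw no number of the calculation. The step in question is `C=CC[N+:6](=[CH2:1])[O-:7].CC[C:5](C)=[CH2:8]>>C=CC[N:6]1[CH2:1][CH2:8][C@:5](C)(CC)[O:7]1`. As drawn, from left to right, this step is a 1,3-dipolar cycloaddition of a nitrone to an alkene. Partner A is `C=CC[N+:6](=[CH2:1])[O-:7]`, which bears C1, N6 and O7, and partner B is `[CH2:8]=[C:5](C)CC`, which bears C5 and C8.

In partner A, N6 carries the allyl group, a double bond to C1 and a single bond to O7, with a formal positive charge on N6 and a formal negative charge on O7. In partner B, the double bond joins the terminal methylene carbon C8 to C5, which bears a methyl group and an ethyl group. Two bonds form, C1-C8 and O7-C5, and C1-N6 and C8-C5 each drop to a single bond. As drawn, C1 bonds to C8 and O7 bonds to C5, so the oxygen end of partner A meets the substituted carbon of partner B. The product is a five-membered ring of N6, C1, C8, C5 and O7, and it carries no formal charges.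

The forecaster reasoned that the methyl and ethyl groups on C5 would stand in the way of the incoming oxygen. It thought that C1-C8 would run ahead between its two unhindered carbons. O7-C5 was expected to lag, with a length appreciably greater than that of C1-C8. The forecaster inferred that the stretched oxygen end would leave the geometry nearer to the two partners than to the ring. It concluded that the transition state would be early. For the barrier, the forecaster reasoned that the alkene would owe its electron richness to alkyl groups alone, and that the nitrone would be an unactivated aliphatic one. It judged that the complex of the two partners would already have paid part of the lost freedom of motion. From this the forecaster inferred a definite barrier, counted from that complex.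

The optimised saddle point is endo, with methyl as the reference group, and its reacting atoms form a ring of five. The finished ring has C1-C8 at 1.53 Å at the product end of the path, and the saddle point has C1-C8 at 2.16 Å at the transition state. The forecast of 2.18 Å for C1-C8 turned out 0.02 Å too long, which counts as a hit. On the oxygen side, the finished ring has O7-C5 at 1.44 Å at the product end of the path, and the saddle point has O7-C5 at 2.18 Å at the transition state. The forecast of 2.45 Å for O7-C5 turned out 0.27 Å too long.

Bond orders give a second measure of the same structure. Bond orders are Wiberg bond orders in the IAO basis and charges are IAO charges, at B3LYP-D3(BJ)/def2-SVP. The two forming bonds show a C1-C8 bond order of 0.41 at the transition state and an O7-C5 bond order of 0.30. The bonds drawn double in the reactants appear with a C1-N6 bond order of 1.37 and a C8-C5 bond order of 1.50. The link between nitrogen and oxygen shows an N6-O7 bond order of 1.21. How far have the two forming bonds come? C1-C8 stands at 41% of its change in bond order, and O7-C5 stands at 32% of its change in bond order. On average the two forming bonds stand at 36% of their change in bond order. The blind forecast that the transition state would be early holds: the saddle point is early.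

The next question is what passes between the partners. Partner A has taken up 0.03 e of charge at the transition state, and partner B has given up 0.03 e of charge at the transition state. The carbon end of partner A shows C1 with a charge of -0.27 e at the reactant end of the path, then C1 with a charge of -0.19 e at the transition state. Its oxygen end shows O7 with a charge of -0.51 e at the reactant end of the path, then O7 with a charge of -0.46 e at the transition state.

Energies come next. What follows is free energy (harmonic, 1 M) at ωB97M-V/def2-TZVP on geometries from B3LYP-D3(BJ)/def2-SVP in the gas phase, with each barrier counted from the complex of the two partners, wherever nothing else is named. Bringing the partners into their saddle-point shapes has a cost. The electronic distortion energy of partner B at B3LYP-D3(BJ)/def2-SVP in the gas phase, 9.2 kcal/mol, is smaller than that of partner A, 13.9 kcal/mol. Next comes an electronic interaction energy of -15.1 kcal/mol between the two distorted partners at the transition state at B3LYP-D3(BJ)/def2-SVP in the gas phase. Beyond the saddle point lies the ring, with a reaction energy of -23.7 kcal/mol in free energy (harmonic, 1 M) between the minima at the two ends of the path at ωB97M-V/def2-TZVP//B3LYP-D3(BJ)/def2-SVP in the gas phase.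

The height of the step remains. With the saddle point and the minima on both sides kept as optimised at B3LYP-D3(BJ)/def2-SVP, the barrier in free energy (harmonic, 1 M) above the complex of the two partners in the gas phase comes to 18.2 kcal/mol at B3LYP-D3(BJ)/def2-SVP, 20.5 kcal/mol at B3LYP/6-31G(d), 20.9 kcal/mol at B3LYP-D3(BJ)/def2-TZVP, 22.4 kcal/mol at ωB97X-D/6-311+G(d,p) and 21.9 kcal/mol at ωB97M-V/def2-TZVP. The blind forecast of 21.0 kcal/mol for the barrier in free energy (harmonic, 1 M) above the complex of the two partners at ωB97M-V/def2-TZVP//B3LYP-D3(BJ)/def2-SVP in the gas phase turned out 0.9 kcal/mol too low, which counts as a hit.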